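Start with what is drawn on the page. The allyl member reads `C=CC[N:6]=[N+:1]=[N-:3].c1cc([C:4]#[CH:7])co1>>C=CC[n:6]1[n:1][n:3][cH:7][c:4]1-c1ccoc1`. The alkyne is `[CH:7]#[C:4]c1ccoc1`, with a furan ring on its internal carbon C4 and a hydrogen on its terminal carbon C7. The azide nitrogen N6 carries the allyl group through a methylene carbon. The other member swaps that group alone, and its azide is `CS(=O)(=O)[N:6]=[N+:1]=[N-:3]`, with the sulfur of the methylsulfonyl group bonded straight to N6. The change sits on an atom that gains a bond. In the product a five-membered ring closes through two new bonds, N6-C4 and N3-C7, and C4 with its furan ring is a direct neighbour of N6 in that ring.

From these structures the forecaster reasoned that a sulfonyl group on N6 would pull electron density out of the nitrogen chain. It expected the unoccupied orbitals of the azide to fall sharply in energy. The forecaster thought that the occupied orbital of the alkyne would then interact more strongly with them. The forecaster concluded that the methylsulfonyl member would have the lower barrier, and it judged the gap to be clear.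

Unless something else is named, an energy here is an electronic energy at ωB97M-V/def2-TZVP on geometries from B3LYP-D3(BJ)/def2-SVP in the gas phase and a barrier is counted from the separated molecules. The blind forecast that the methylsulfonyl member would have the lower barrier does not hold: the barrier in electronic energy above the separated molecules at ωB97M-V/def2-TZVP//B3LYP-D3(BJ)/def2-SVP in the gas phase for the allyl member, 18.9 kcal/mol, is lower than that for the methylsulfonyl member, 20.8 kcal/mol. As for the size of the gap, the blind forecast of 4.0 kcal/mol for the gap by which the methylsulfonyl member would lie below the other, both barriers taken in electronic energy above the separated molecules at ωB97M-V/def2-TZVP//B3LYP-D3(BJ)/def2-SVP in the gas phase, came out 5.9 kcal/mol too large. The barrier in electronic energy above the separated molecules at ωB97M-V/def2-TZVP//B3LYP-D3(BJ)/def2-SVP in the gas phase of the allyl member lies 1.9 kcal/mol below that of the methylsulfonyl member.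

Now to the transition state of each member, where the reacting atoms form a ring of five atoms. The group was changed on N6. The next bond to ask about is N6-C4, and then N3-C7 at the other end of the azide. The bond orders are of Wiberg's kind, in the IAO basis, at B3LYP-D3(BJ)/def2-SVP. For these two bonds, the two members are about the same in the mean share of their change in bond order that the two forming bonds have made, the share of its change in bond order that N6-C4 has made and the share of its change in bond order that N3-C7 has made, all at the transition state. Within the allyl member, N3-C7 and N6-C4 are about equally far along at the transition state of the allyl member. How evenly the new bonds form is the next question, and the synchronicity at the transition state of the allyl member, 0.91, is larger than that at the transition state of the methylsulfonyl member, 0.77. Where along the path does this point lie? The transition state is early in both members. The step ends in the new ring, and the reaction energy in electronic energy between the separate, relaxed molecules of the two sides at ωB97M-V/def2-TZVP//B3LYP-D3(BJ)/def2-SVP in the gas phase for the allyl member, -75.3 kcal/mol, is lower than that for the methylsulfonyl member, -64.0 kcal/mol. Read at the geometry's own level, the barrier in electronic energy above the separated molecules at B3LYP-D3(BJ)/def2-SVP in the gas phase for the methylsulfonyl member, 13.0 kcal/mol, and that for the allyl member, 12.9 kcal/mol, are about the same.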